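What was the forecaster's first thought on seeing these structures? Look at them yourself: `c1cc(C[S:3][O:9][CH2:8][C:7]#[CH:6])ccn1>>c1cc(C[S@@:3]([CH:6]=[C:7]=[CH2:8])=[O:9])ccn1`. The step drawn here, read from left to right, is a [2,3]-sigmatropic rearrangement of a propargylic sulfenate to an allenyl sulfoxide. The forecaster thought at once of the bonds around sulfur. It reasoned that the step would trade a weak sulfur-oxygen single bond for a very strong sulfur-oxygen double bond.

You can see what it was looking at if you read the labels. On the left, S3 carries a methylene group joined to a pyridine ring, and S3 is bonded to O9. O9 is bonded to C8, C8 is bonded to C7, and C7 is triple-bonded to C6, which carries the terminal hydrogen. On the right, S3 is bonded to C6 and doubly bonded to O9, and C6, C7 and C8 form a cumulated chain of two double bonds. So C6-S3 forms and C8-O9 breaks. As drawn, C7-C8 rises to a double bond, O9-S3 rises to a double bond, and C6-C7 goes from triple to double. At the transition state, the reacting atoms S3, O9, C8, C7 and C6 make up a ring of five atoms.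

Back to the forecaster. It judged that turning the alkyne into an allene would cost little. The step should therefore be strongly exothermic, and the forecaster concluded that the transition state would be early. At that point the new carbon-sulfur bond would still be long, and the carbon-oxygen bond would be only moderately stretched. What about the height of the barrier? The forecaster thought that the large, soft lone pair on sulfur could attack the terminal alkyne carbon even at long range. That ease of attack should keep the barrier down. It guessed a figure for the barrier and a distance for each of the two bonds.

Now the calculation. Is there a true saddle point between these two structures? The optimised structure has a single imaginary frequency of 345i cm-1.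

Start with the carbon-sulfur bond, where the calculation has C6-S3 at 1.83 Å at the product end of the path. Compare C6-S3 at 2.35 Å at the transition state. The forecast of 2.50 Å for C6-S3 is 0.15 Å longer than the calculated value and counts as a hit.

Next comes the carbon-oxygen bond, with C8-O9 at 1.43 Å at the reactant end of the path and then C8-O9 at 1.87 Å at the transition state. The forecast of 1.90 Å for C8-O9 is 0.03 Å longer than the calculated value and counts as a hit.

What does the imaginary mode do with these two bonds? Of the stretching of the two forming and breaking bonds in the imaginary mode, C6-S3 makes up 26%, and of the stretching of the two forming and breaking bonds in the imaginary mode, C8-O9 makes up 74%.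

How high is the barrier? Now the energies: unless something else is named, an energy here is an electronic energy at ωB97M-V/def2-TZVP on geometries from B3LYP-D3(BJ)/def2-SVP in the gas phase, and a barrier is counted from the minimum at the reactant end of the path. The barrier in electronic energy above the minimum at the reactant end of the path in the gas phase, always with the saddle point and the minima on both sides as optimised at B3LYP-D3(BJ)/def2-SVP, comes to 21.5 kcal/mol at B3LYP-D3(BJ)/def2-SVP, 23.2 kcal/mol at B3LYP/6-31G(d), 19.5 kcal/mol at B3LYP-D3(BJ)/6-31G(d), 18.3 kcal/mol at PBE0-D3(BJ)/def2-TZVP and 24.0 kcal/mol at ωB97M-V/def2-TZVP. The blind forecast of 17.0 kcal/mol for the barrier in electronic energy above the minimum at the reactant end of the path at ωB97M-V/def2-TZVP//B3LYP-D3(BJ)/def2-SVP in the gas phase lies 7.0 kcal/mol under the calculated value.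

And the step as a whole? The two ends of the path are separated by a -4.7 kcal/mol reaction energy in electronic energy between the minima at the two ends of the path at ωB97M-V/def2-TZVP//B3LYP-D3(BJ)/def2-SVP in the gas phase. Does a solvent continuum move the barrier? Going from the gas phase to the SMD (solvation model based on density) continuum model of acetonitrile at B3LYP-D3(BJ)/def2-SVP, in electronic energy, moves the barrier, counted from the reactant at its lowest located minimum, by 0.1 kcal/mol, which counts as about the same.

To see how far the bonds have come, you need a scale: bond orders are Wiberg bond orders in the IAO basis and charges are IAO charges, at B3LYP-D3(BJ)/def2-SVP. Around the ring the calculation has a C7-C8 bond order of 1.38 at the transition state, an O9-S3 bond order of 1.13 and a C6-C7 bond order of 2.40.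

Sulfur and oxygen deserve a look too. Sulfur carries a charge of 0.34 e on S3 at the reactant end of the path, and next comes a charge of 0.64 e on S3 at the transition state. On oxygen you read a charge of -0.50 e on O9 at the reactant end of the path, and then a charge of -0.63 e on O9 at the transition state.

Now the two bonds that form and break. The new bond carries a C6-S3 bond order of 0.37, and the breaking one carries a C8-O9 bond order of 0.50. C6-S3 has made 44% of its change in bond order, and C8-O9 has made 47% of its change in bond order. The two forming and breaking bonds have made 46% of their change in bond order on average. At the transition state, C8-O9 and C6-S3 are about equally far along. Along the path the bonds change in one stage. Now its position on the path: the blind forecast that the transition state would be early does not hold: this is a central transition state.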